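`[CH2:1]=[N+:8]=[N-:9].CCO[C:6]#[CH:2]>>CCO[C:6]1=[CH:2][CH2:1][N:8]=[N:9]1`

`C[CH:1]=[N+:8]=[N-:9].CCO[C:6]#[CH:2]>>CCO[C:6]1=[CH:2][C@@H:1](C)[N:8]=[N:9]1`

As drawn, from left to right, either reaction is a 1,3-dipolar cycloaddition of a diazo compound to an alkyne.

The hydrogen member and the methyl member share one alkyne, ethoxyacetylene, whose triple bond C2-C6 carries a hydrogen on C2 and an ethoxy group, through its oxygen, on C6. They also share the diazo chain of three atoms: C1 is the diazo carbon, N8 the central nitrogen with the formal positive charge, and N9 the terminal nitrogen with the formal negative charge. In both reactions two new bonds form, C1-C2 and N9-C6, and no bond breaks. C1-N8 drops to a single bond, and C2-C6 is drawn as a double bond in the product. The one group that is changed sits on C1, an atom that gains a bond: the hydrogen member starts from diazomethane, with two hydrogens on C1, and the methyl member from diazoethane, with one hydrogen and one methyl group there. Each product is a five-membered ring of C1, C2, C6, N9 and N8, with the ethoxy group on C6; in the methyl member's product, C1 is a stereocentre as drawn.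

Two barriers that lie 1.0 kcal/mol or less apart count as too close to call; all barriers here are electronic energies in the gas phase; the two barriers have the same kind of zero: the separated molecules; no structure is optimised anew for either level: the geometries are those of B3LYP-D3(BJ)/def2-SVP. The hydrogen member's barrier stands at 19.4 kcal/mol and the methyl member's at 16.8 kcal/mol at M06-2X/def2-TZVP: the two lie 2.6 kcal/mol apart, and the methyl member has the lower barrier. For the hydrogen member the barrier at ωB97M-V/def2-TZVP is 18.2 kcal/mol, for the methyl member it is 15.3 kcal/mol; the gap is 2.9 kcal/mol, and the lower barrier is the methyl member's. The barriers move by -1.2 kcal/mol for the hydrogen member and by -1.5 kcal/mol for the methyl member between M06-2X/def2-TZVP and ωB97M-V/def2-TZVP; the methyl member's barrier less the hydrogen member's makes a gap of -2.6 kcal/mol before the change and of -2.9 kcal/mol after, a move of 0.3 kcal/mol. With 412 pairs of 386 reactions of this class counted, a single barrier moves by a median of 1.7 kcal/mol, the gap of a pair by a median of 0.2 kcal/mol, signs left aside; eight of ten gaps stay within 0.5 kcal/mol; where the gap is called at M06-2X/def2-TZVP, in 314 pairs, the order holds at ωB97M-V/def2-TZVP in 297, turns in none and is too close to call in 17; the count takes in this pair too. Should a further pair of this class come up, the gap at ωB97M-V/def2-TZVP is usually found within 0.5 kcal/mol of the gap at M06-2X/def2-TZVP; the barriers themselves move at least twice as far: 1.7 kcal/mol in the median against 0.2 kcal/mol; none of these numbers says how accurate either level is. This pair's gap moves by 0.3 kcal/mol, within the allowance of 0.5 kcal/mol; the methyl member has the lower barrier at M06-2X/def2-TZVP and at ωB97M-V/def2-TZVP alike: the order holds.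

How often such an estimate holds was counted on some computed cases of the class; for further cases it may hold less often.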